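The forecaster could see the structures, the bonds that change, the level and the medium. It could see no number of the calculation. I start where it started, with the drawing.

The step as drawn is `C=C/[CH:2]=[N+:7](\C)[CH2-:8].COC(=O)C[C:1]#[CH:6]>>C=C[C@@H:2]1[N:7](C)[CH2:8][CH:6]=[C:1]1CC(=O)OC`.

The step drawn here, read from left to right, is a 1,3-dipolar cycloaddition of an azomethine ylide to an alkyne.

Partner A is `C=C/[CH:2]=[N+:7](/[CH2-:8])C`, which bears C2, N7 and C8, and partner B is `[CH:6]#[C:1]CC(=O)OC`, which bears C1 and C6.

I read the structures atom by atom. C2 carries a vinyl group and is drawn double to N7. N7 carries a methyl group and the formal positive charge. C8 is a methylene end with the formal negative charge. C6 is the terminal carbon of the triple bond. C1 carries the methylene chain that leads to the ester group. Two bonds must form: C2-C1 and C8-C6. C2-N7 drops to a single bond. The product ring has five atoms: C2, N7, C8, C6 and C1. C1 and C6 stay joined, by a double bond in that ring.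

Now I follow the forecaster's reasoning. The forecaster reasoned that C8 should be the more nucleophilic and more exposed end of the ylide. It reasoned that the vinyl group should draw charge away from C2. It expected C6, the unsubstituted end of the alkyne, to be easy to approach. The forecaster concluded that C8-C6 should be the shorter forming bond at the transition state, with C2-C1 the longer. The forecaster judged that the ester group should sit too far from the triple bond to activate it. It expected the vinyl conjugation to calm the ylide somewhat. The forecaster concluded that both features should push the barrier up. It reasoned that long forming bonds and a strongly downhill step should mean an early transition state.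

Now I open the calculation. The saddle point has a single imaginary frequency of 326i cm-1. Along the path the bonds change in one stage.

I take the C2 end next. The optimised structure has C2-C1 at 2.59 Å at the transition state. The forecast of 2.50 Å for C2-C1 came out 0.09 Å too short, which counts as a hit.

I move to the other end of the ylide. There the same structure has C8-C6 at 2.32 Å. The forecast of 2.22 Å for C8-C6 came out 0.10 Å too short, which counts as a hit.

For scale, I look at where the path ends. It closes with C2-C1 at 1.52 Å at the product end of the path and C8-C6 at 1.50 Å.

Lengths alone leave me short of a measure of progress, so I need bond orders. By bond order is meant the Wiberg bond order in the IAO basis, by charge the IAO charge, at B3LYP-D3(BJ)/def2-SVP. The two new bonds show a bond order of 0.17 for C2-C1 at the transition state and a bond order of 0.27 for C8-C6. Inside the partners I find a bond order of 1.28 for C2-N7, a bond order of 1.33 for N7-C8 and a bond order of 2.61 for C1-C6. C2-C1 stands at 16% of its change in bond order, and C8-C6 stands at 25% of its change in bond order. I also note a synchronicity of 0.80 at the transition state. The two forming bonds have made 20% of their change in bond order on average at the transition state. The blind forecast that the transition state would be early holds: the saddle point is early.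

What does the motion over the saddle look like? Of the stretching of the two forming bonds in the imaginary mode, C8-C6 makes up 70%.

Where does the charge go? Partner A has given up 0.12 e of charge at the transition state, and partner B has taken up 0.12 e of charge at the transition state.

I check the frontier orbitals against that. The gap from the HOMO of partner B to the LUMO of partner A at B3LYP-D3(BJ)/def2-SVP, 6.6 eV, is larger than the gap from the HOMO of partner A to the LUMO of partner B at B3LYP-D3(BJ)/def2-SVP, 4.2 eV.

Now I come to energies. Unless the sentence names something else, read every energy as electronic energy at PBE0-D3(BJ)/def2-TZVP on geometries from B3LYP-D3(BJ)/def2-SVP in the gas phase and every barrier as measured from the complex of the two partners.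

I begin with the cost of bending the two partners. The electronic distortion energy of partner A at B3LYP-D3(BJ)/def2-SVP in the gas phase, 5.6 kcal/mol, is smaller than that of partner B, 7.1 kcal/mol. Against that cost stands an electronic interaction energy of -20.0 kcal/mol between the two distorted partners at the transition state at B3LYP-D3(BJ)/def2-SVP in the gas phase.

Then I look at the two ends of the path. Between them lies a reaction energy of -73.3 kcal/mol in electronic energy between the minima at the two ends of the path at PBE0-D3(BJ)/def2-TZVP//B3LYP-D3(BJ)/def2-SVP in the gas phase.

The height of the pass is the last question I have. The barrier in electronic energy above the complex of the two partners in the gas phase, always with the saddle point and the minima on both sides as optimised at B3LYP-D3(BJ)/def2-SVP, comes to 5.2 kcal/mol at B3LYP-D3(BJ)/def2-SVP, 4.1 kcal/mol at B3LYP-D3(BJ)/6-31G(d), 6.8 kcal/mol at M06-2X/def2-TZVP, 6.1 kcal/mol at ωB97M-V/def2-TZVP and 4.6 kcal/mol at PBE0-D3(BJ)/def2-TZVP. The blind forecast of 12.0 kcal/mol for the barrier in electronic energy above the complex of the two partners at PBE0-D3(BJ)/def2-TZVP//B3LYP-D3(BJ)/def2-SVP in the gas phase came out 7.4 kcal/mol too high.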